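`CC(C)S[C:5]([O:2][CH2:7][CH:4]=[CH2:8])=[S:9]`

Six atoms make up the ring in which the bonds change: S9, C5, O2, C7, C4 and C8. The reaction as drawn is `CC(C)S[C:5]([O:2][CH2:7][CH:4]=[CH2:8])=[S:9]>>CC(C)S[C:5](=[O:2])[S:9][CH2:8][CH:4]=[CH2:7]`. As drawn, from left to right, this step is a [3,3] rearrangement of an O-allylic thiono compound to the S-allylic thiolo compound, drawn as one step.

On the left, C5 carries three things: O2 by a single bond, S9 by a double bond, and a sulfur with an isopropyl group. O2 in turn holds the three-carbon chain C7, C4, C8, with a double bond between C4 and C8. Walk from S9 through C5, O2, C7 and C4 to C8 and you have an open chain of six atoms whose ends are S9 and C8. Join those ends and the ring is closed.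

On the right, the same three carbons hang from S9, through C8 this time. C7 is now the methylene end of the double bond, and C5 holds O2 by a double bond. The sulfur with the isopropyl group stays on C5 on both sides. So S9-C8 forms and O2-C7 breaks. C5-O2 rises to a double bond, and S9-C5 drops to a single bond. Along the chain, C7-C4 rises to a double bond and C4-C8 drops to a single bond. The three-carbon chain has moved from oxygen to sulfur and is attached by its other end.

To follow this along the path, the ground rules for the numbers come in here. The level is B3LYP-D3(BJ)/def2-SVP in the gas phase, the energies are given in electronic energy and a barrier is counted from the minimum at the reactant end of the path, unless something else is named. By bond order is meant the Wiberg bond order in the IAO basis, by charge the IAO charge. The path has a single stage.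

Take the pair S9 and C8, and the pair O2 and C7: 27% into the stretch of the path in which the bonds change, the electronic energy at B3LYP-D3(BJ)/def2-SVP in the gas phase stands at 24.8 kcal/mol above the minimum at the reactant end of the path; S9-C8 is 2.65 Å long (bond order 0.20), O2-C7 is 1.80 Å long (0.56).

Where does the transition state lie? 37% of the stretch of the path in which the bonds change lies before the transition state. Is that transition state early or late? Early or late is judged here by the bond orders: on average the two forming and breaking bonds have come 43% of their way at the transition state (early under 40%, late over 60%), which makes it central; the place on the way, in per cent of the stretch, is a second measure. At the saddle point the six atoms of the ring lie roughly as in the boat form of cyclohexane, and not as in its chair form.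

How high is that saddle point? The climb comes out as a barrier of 25.9 kcal/mol above the minimum at the reactant end of the path, in electronic energy at B3LYP-D3(BJ)/def2-SVP in the gas phase. Beside it stands a barrier of 31.3 kcal/mol above the minimum at the reactant end of the path, in electronic energy at ωB97M-V/def2-TZVP//B3LYP-D3(BJ)/def2-SVP in the gas phase.

Now look again at S9 and C8, with O2 and C7: 76% into the stretch of the path in which the bonds change, the electronic energy at B3LYP-D3(BJ)/def2-SVP in the gas phase stands at 14.9 kcal/mol above the minimum at the reactant end of the path; S9-C8 is 2.21 Å long (bond order 0.75), O2-C7 is 2.32 Å long (0.07). The path goes on beyond the point at 76% of that stretch: the energy there is still 25.7 kcal/mol above the minimum at the product end of the path. For the step as drawn the calculation gives a reaction energy of -10.8 kcal/mol between the minima at the two ends of the path, in electronic energy at B3LYP-D3(BJ)/def2-SVP in the gas phase.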